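`CC/[CH:4]=[N+:1](/C)[O-:7].CC[C:6]#[CH:5]`

Two bonds have to be made here, C4-C6 and O7-C5, and you can read both off the reaction as drawn: `CC/[CH:4]=[N+:1](/C)[O-:7].CC[C:6]#[CH:5]>>CC[C@H:4]1[N:1](C)[O:7][CH:5]=[C:6]1CC`. As for bonds to be broken, you will find none drawn: every pair of atoms bonded on the left is still bonded on the right. What you do find is a change of bond type at two places. The step drawn here, read from left to right, is a 1,3-dipolar cycloaddition of a nitrone to an alkyne.

Take the nitrone and look at its labels: `CC/[CH:4]=[N+:1](/C)[O-:7]`. C4 carries an ethyl group and a hydrogen and is double-bonded to N1. N1 carries a methyl group and a formal positive charge. O7 is attached to N1 alone and holds a formal negative charge. Now the alkyne, `CC[C:6]#[CH:5]`. C5 is the end that carries a hydrogen, C6 is the end that carries an ethyl group, and a triple bond joins them.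

Turn to the right-hand side, `CC[C@H:4]1[N:1](C)[O:7][CH:5]=[C:6]1CC`. You are looking at a five-membered ring. Walk round it with me: C4, N1, O7, C5, C6 and back to C4. C4-N1 drops to a single bond. C6-C5 is a double bond here, where the left side has it triple. N1-O7 is drawn single on both sides, and the formal charges on N1 and O7 are gone. Note which ends meet: the ethyl-bearing C6 binds C4, and the hydrogen-bearing C5 binds O7.

The drawing stops there, and for the path you need the calculation. Two conventions come with it. The level is B3LYP-D3(BJ)/def2-SVP in the gas phase, the energies are given in electronic energy and a barrier is counted from the complex of the two partners, unless something else is named. The bond orders are of Wiberg's kind, in the IAO basis. In the calculation, along the path the bonds change in one stage.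

Let us walk that path from the reactant end. Where does the transition state lie? The transition state lies at 40% of the stretch of the path in which the bonds change.

How high is it? The calculation puts the climb at a barrier of 18.5 kcal/mol in electronic energy above the complex of the two partners at B3LYP-D3(BJ)/def2-SVP in the gas phase. Beside it stands a barrier of 21.5 kcal/mol in electronic energy above the complex of the two partners at ωB97M-V/def2-TZVP//B3LYP-D3(BJ)/def2-SVP in the gas phase.

How far have the two forming bonds come at the transition state? Early or late is judged here by the bond orders: on average the two forming bonds have come 31% of their way at the transition state (early under 40%, late over 60%), which makes it early; the place on the way, in per cent of the stretch, is a second measure.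

What do C4-C6 and O7-C5 look like at the next stop on the path? 49% of the way along the stretch of the path in which the bonds change, the electronic energy at B3LYP-D3(BJ)/def2-SVP in the gas phase lies 17.4 kcal/mol above the complex of the two partners; C4-C6 measures 2.09 Å (bond order 0.46), O7-C5 measures 2.04 Å (0.43).

And at the stop you reach further on, with the same two labels in view? 99% of the way along that stretch, the energy lies at -28.0 kcal/mol; C4-C6 measures 1.58 Å (bond order 0.94), O7-C5 measures 1.45 Å (0.99). From the point at 99% of that stretch the energy has 12.2 kcal/mol yet to fall to the minimum at the product end of the path. The step as a whole carries a reaction energy of -40.2 kcal/mol in electronic energy between the minima at the two ends of the path at B3LYP-D3(BJ)/def2-SVP in the gas phase.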